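`CC(C)/[CH:3]=[S+:1]/[O-:6].FC(F)(F)[C:2]#[C:4]C(F)(F)F`

An isopropyl group and one hydrogen sit on C3, and a trifluoromethyl group sits on each of C2 and C4, in the reaction `CC(C)/[CH:3]=[S+:1]/[O-:6].FC(F)(F)[C:2]#[C:4]C(F)(F)F>>CC(C)[C@@H:3]1[S:1][O:6][C:4](C(F)(F)F)=[C:2]1C(F)(F)F`. The step drawn here, read from left to right, is a 1,3-dipolar cycloaddition of a sulfine (a thiocarbonyl oxide) to an alkyne.

What is each molecule? The sulfine `CC(C)/[CH:3]=[S+:1]/[O-:6]` is a chain of three atoms, C3, S1 and O6. C3 is drawn with a double bond to S1, S1 carries a formal positive charge, and O6, singly bonded to S1, carries a formal negative charge. The alkyne `FC(F)(F)[C:2]#[C:4]C(F)(F)F` has a triple bond between C2 and C4, and the two ends of that bond bear identical groups.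

Where do the substituents stand on the sulfine? Both of its groups stand at the carbon end, on C3. S1 and O6 carry no substituent at all.

Which atoms are joined? The two ends of the three-atom chain each take one alkyne carbon: C3-C2 forms, and O6-C4 forms. S1, in the middle of the chain, gains no new partner.

What becomes of the multiple bonds? C3-S1 drops to a single bond, and C2-C4 drops from a triple to a double bond. S1-O6 is drawn as a single bond on both sides of the arrow.

What is new in the product? The product `CC(C)[C@@H:3]1[S:1][O:6][C:4](C(F)(F)F)=[C:2]1C(F)(F)F` is a neutral five-membered ring with sulfur and oxygen adjacent. C3 is now a ring carbon, drawn as a stereocentre with its hydrogen and isopropyl group. The ring double bond C2-C4 carries both trifluoromethyl groups, and C4 now also bears oxygen.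

Gas phase, electronic energies, barriers from the separated molecules; the geometries come from B3LYP-D3(BJ)/def2-SVP. From B3LYP-D3(BJ)/def2-SVP to B3LYP-D3(BJ)/def2-TZVP this step's barrier goes from 2.0 kcal/mol to 12.0 kcal/mol: by +10.0 kcal/mol. Of its class 511 steps are computed alike: for them that move has a median of +8.2 kcal/mol, and eight of ten lie between +6.9 kcal/mol and +9.8 kcal/mol: this step lies over the upper end of that span. A next step of this class computed alike: its barrier at B3LYP-D3(BJ)/def2-SVP plus the class's median, give or take 1.6 kcal/mol, is what to expect at B3LYP-D3(BJ)/def2-TZVP: it held in eight of ten or more of these steps. Tried on this step: 10.2 kcal/mol expected, 12.0 kcal/mol found at B3LYP-D3(BJ)/def2-TZVP: off by 1.8 kcal/mol, outside the allowance.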